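`Fc1cccc([N:8]=[N+:3]=[N-:7])c1.C[Se][CH:1]=[CH2:4]`

A ring of five atoms, N8, N3, N7, C1 and C4, carries the bond changes in the reaction `Fc1cccc([N:8]=[N+:3]=[N-:7])c1.C[Se][CH:1]=[CH2:4]>>C[Se][C@@H:1]1[N:7]=[N:3][N:8](c2cccc(F)c2)[CH2:4]1`. As drawn, from left to right, this step is a 1,3-dipolar cycloaddition of an azide to an alkene. In the drawn structures, N8 bears the fluorophenyl ring and N7 is the terminal nitrogen of the azide, while C1 bears the selenium atom and C4 is the methylene end of the alkene. Two bonds form, N8-C4 and N7-C1. N8-N3 drops to a single bond, and C4-C1 drops to a single bond. The product is a five-membered ring with a nitrogen-nitrogen double bond.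

How high does the saddle point between these structures stand? And what becomes of that height as the count moves from bare electronic energy through the vibrational terms to free energy, and from one standard state to another?

Unless something else is named, barriers are counted from the separated molecules and given in electronic energy, in the gas phase, at ωB97M-V/def2-TZVP//B3LYP-D3(BJ)/def2-SVP. On this footing the calculation gives a barrier that comes to 21.0 kcal/mol above the separated molecules, in electronic energy at ωB97M-V/def2-TZVP//B3LYP-D3(BJ)/def2-SVP in the gas phase. Zero-point energy comes next, with a barrier that comes to 21.9 kcal/mol above the separated molecules, in electronic energy with zero-point energy at ωB97M-V/def2-TZVP//B3LYP-D3(BJ)/def2-SVP in the gas phase. Enthalpy is the following kind, and here the saddle point stands at a barrier that comes to 21.6 kcal/mol above the separated molecules, in enthalpy at ωB97M-V/def2-TZVP//B3LYP-D3(BJ)/def2-SVP in the gas phase. Free energy enters in its harmonic form as a barrier that comes to 33.8 kcal/mol above the separated molecules, in free energy (harmonic, 1 atm) at ωB97M-V/def2-TZVP//B3LYP-D3(BJ)/def2-SVP in the gas phase. Measured against the bare count, going from electronic energy to free energy (harmonic, 1 atm) at B3LYP-D3(BJ)/def2-SVP in the gas phase raises the barrier, counted from the separated molecules, by 12.8 kcal/mol.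

The harmonic form is one treatment of the vibrations among others. The treatment of low modes after Grimme gives each vibration an entropy between that of a harmonic oscillator and that of a free rotor, closer to the rotor the softer the vibration, while zero-point energy and enthalpy stay harmonic. With this treatment the saddle point stands at a barrier that comes to 35.2 kcal/mol above the separated molecules, in free energy (low modes after Grimme, 1 atm) at ωB97M-V/def2-TZVP//B3LYP-D3(BJ)/def2-SVP in the gas phase.

The standard state remains as the final setting. On the concentration scale, the harmonic count gives a barrier that comes to 31.9 kcal/mol above the separated molecules, in free energy (harmonic, 1 M) at ωB97M-V/def2-TZVP//B3LYP-D3(BJ)/def2-SVP in the gas phase. The low-mode count on that scale comes to a barrier that comes to 33.4 kcal/mol above the separated molecules, in free energy (low modes after Grimme, 1 M) at ωB97M-V/def2-TZVP//B3LYP-D3(BJ)/def2-SVP in the gas phase.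

Where does the step lead? The path shows a -21.8 kcal/mol reaction energy between the minima at the two ends of the path, in electronic energy at B3LYP-D3(BJ)/def2-SVP in the gas phase. The ring closure has a -26.3 kcal/mol reaction energy between the minima at the two ends of the path, in electronic energy at ωB97M-V/def2-TZVP//B3LYP-D3(BJ)/def2-SVP in the gas phase.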